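`COC(=O)[N-:8][N+:1](C)=[CH2:6].COB(OC)[C:3]#[CH:4]>>COB(OC)[C:3]1=[CH:4][N:8](C(=O)OC)[N:1](C)[CH2:6]1`

`COC(=O)[N-:8][N+:1](C)=[CH2:6].Fc1ccc([C:3]#[CH:4])cc1>>COC(=O)[N:8]1[N:1](C)[CH2:6][C:3](c2ccc(F)cc2)=[CH:4]1`

The two reactions shown share their class: either one, taken from left to right as drawn, is a 1,3-dipolar cycloaddition of an azomethine imine to an alkyne.

The single change between the two structures is the group on C3: the dimethoxyboryl member has a boron atom there, bearing two methoxy groups, and the 4-fluorophenyl member has a benzene ring, with fluorine on the ring carbon opposite the point of attachment. On the left-hand side of each reaction stand two separate molecules. One is the azomethine imine, common to both members: N1 carries a methyl group and a positive formal charge and is doubly bonded to the methylene carbon C6, while N8 carries a negative formal charge and a methoxycarbonyl group. The other is a terminal alkyne, with C3 triply bonded to C4 and one hydrogen on C4. The right-hand side of each reaction is a single molecule with a five-membered ring, running through C3, C4, N8, N1 and C6, and it has no formal charges. Two bonds are new in it, C6-C3 and N8-C4, and no pair of atoms bonded on the left-hand side has lost its bond. C6-N1 is a single bond on the right-hand side, and C3-C4 a double bond. The changed group stands on C3 on both sides, an atom whose bonds change: the boron atom and the attached ring carbon are bonded to it directly, and the fluorine lies further off.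

The level B3LYP-D3(BJ)/def2-SVP and the gas phase are common to the four reaction energies; a difference of 1.0 kcal/mol or less is too close to call; above that, the lower reaction energy is the more negative or less positive one; the structures of reactants and products were optimised once, at B3LYP-D3(BJ)/def2-SVP, and their harmonic frequencies come from that level too; for both members the reaction energy is taken between the separate, relaxed molecules of the two sides, right-hand side less left-hand side; the zero-point-corrected energy of a molecule is its electronic energy together with what its harmonic vibrations hold at absolute zero.

The reaction energies in electronic energy are -62.9 kcal/mol (the dimethoxyboryl member) and -69.4 kcal/mol (the 4-fluorophenyl member): a difference of 6.5 kcal/mol, and the 4-fluorophenyl member lies lower.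

In the zero-point-corrected energy the reaction energy of the dimethoxyboryl member is -58.5 kcal/mol and that of the 4-fluorophenyl member -65.1 kcal/mol; the 4-fluorophenyl member's reaction energy is the lower of the two, by 6.6 kcal/mol.

The difference, the 4-fluorophenyl member's reaction energy less the dimethoxyboryl member's, is itself a reaction energy: that of a formal exchange, the 4-fluorophenyl member's reaction run forwards and the dimethoxyboryl member's run backwards.

From electronic energy to the zero-point-corrected energy, +4.4 kcal/mol is the shift of the dimethoxyboryl member's reaction energy and +4.3 kcal/mol that of the 4-fluorophenyl member's; the difference was -6.5 kcal/mol and becomes -6.6 kcal/mol: a change of 0.1 kcal/mol.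

The count for this class covers 263 pairs built from 257 reactions: 0.1 kcal/mol is the median size of a difference's change, 4.4 kcal/mol that of a reaction energy's shift; in eight pairs out of ten the change is 0.3 kcal/mol or less; a lower member can be named in electronic energy in 197 pairs: in the zero-point-corrected energy the same member is lower in 194, the other in none, and the call is too close in 3; this pair is one of the pairs counted for the class.

In the case of one more pair from this class, take the difference in the zero-point-corrected energy to be its value in electronic energy: within 0.3 kcal/mol of that value eight times out of ten; the lower member stays the lower in 194 of 197 pairs that can be ranked; a difference changes by 0.1 kcal/mol in the median, a reaction energy on its own shifts by 4.4 kcal/mol: at least twice as much; what is measured is the change of the kind of energy, not the error of the harmonic treatment.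

Carried over unchanged, this pair's difference would be off by 0.1 kcal/mol, within the 0.3 kcal/mol allowed; the 4-fluorophenyl member stays the lower member, in electronic energy and in the zero-point-corrected energy.

How often such an estimate holds was counted on some computed cases of the class; for further cases it may hold less often.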